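`CC/[CH:9]=[CH:4]/[CH2:8][SiH2:6]C>>CC[C@@H:9]([CH:4]=[CH2:8])[SiH2:6]C`

`C[SiH2:6][CH2:8]/[CH:4]=[CH:9]/c1ccc(F)cc1>>C[SiH2:6][C@H:9](c1ccc(F)cc1)[CH:4]=[CH2:8]`

As drawn, from left to right, either reaction is a 1,3-silyl shift of an allylsilane.

Both reactions keep the same frame: a three-carbon allyl chain, C8, C4 and C9, with a silicon atom, Si6, bonded to its C8 end. Si6 also carries a methyl group and two hydrogens, and none of these three takes part in the change. C8 is a methylene carbon, and a double bond joins C4 and C9, drawn trans in each reactant. In both reactions, Si6-C9 forms and Si6-C8 breaks. C8-C4 rises to a double bond, and C4-C9 drops to a single bond.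

The one group that changes is the substituent on C9. In the ethyl member, C9 carries an ethyl group, bonded through its methylene carbon. In the 4-fluorophenyl member, C9 carries a benzene ring with fluorine on the ring carbon opposite the point of attachment. In each case the changed group sits directly on an atom that gains a bond, the carbon that takes up the silicon. Each product has C9 bearing one hydrogen, the group of its member, Si6 and a vinyl group made of C4 and C8, with C8 as the terminal methylene. C9 is a stereocentre in both products, and each is drawn as one enantiomer.

No structure is optimised anew for either level: the geometries are those of B3LYP-D3(BJ)/def2-SVP; the numbers compared are electronic energies in the gas phase; the two barriers have one kind of zero: the reactant at its lowest located minimum; which barrier is the lower is said only for gaps over 1.0 kcal/mol.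

At B3LYP-D3(BJ)/def2-SVP the barrier is 50.3 kcal/mol for the ethyl member and 47.9 kcal/mol for the 4-fluorophenyl member, a gap of 2.4 kcal/mol with the 4-fluorophenyl member as the lower.

At ωB97M-V/def2-TZVP, the ethyl member has a barrier of 48.0 kcal/mol and the 4-fluorophenyl member one of 47.1 kcal/mol; at 0.9 kcal/mol apart the two are too close to call.

The change from B3LYP-D3(BJ)/def2-SVP to ωB97M-V/def2-TZVP moves the ethyl member's barrier by -2.3 kcal/mol and the 4-fluorophenyl member's by -0.8 kcal/mol: the gap (the 4-fluorophenyl member's barrier less the ethyl member's) goes from -2.4 kcal/mol to -0.9 kcal/mol and so moves by 1.5 kcal/mol.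

For the 245 pairs counted in this class, which 186 reactions make up, the same change of level moves a barrier by 0.8 kcal/mol in the median and a pair's gap by 0.5 kcal/mol, sizes without sign; eight of ten gaps move by 1.5 kcal/mol or less; where the gap is called at B3LYP-D3(BJ)/def2-SVP, in 158 pairs, the order holds at ωB97M-V/def2-TZVP in 135, turns in none and is too close to call in 23; this pair is one of those counted.

With a further pair of the class in view, take the gap at B3LYP-D3(BJ)/def2-SVP as the estimate of the gap at ωB97M-V/def2-TZVP, usually to within 1.5 kcal/mol; a barrier by itself moves by 0.8 kcal/mol in the median, more than a gap (0.5 kcal/mol) but less than twice as far; what is counted is how the change of level carries through a pair, not the error of either level.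

This pair's gap moves by 1.5 kcal/mol, within the 1.5 kcal/mol that eight of ten keep; the order of the two is called at B3LYP-D3(BJ)/def2-SVP and too close to call at ωB97M-V/def2-TZVP.

How often such an estimate holds was counted on some computed cases of the class; for further cases it may hold less often.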